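Which bonds have to be made and broken when these two molecules react: `O=C(c1cccc([C:9]#[N+:6][S-:2])c1)C(F)(F)F.[CH:1]#[CH:8]>>O=C(c1cccc(-[c:9]2[n:6][s:2][cH:8][cH:1]2)c1)C(F)(F)F`?

Two bonds have to be made, C9-C1 and S2-C8, and no pair of atoms bonded on the left stands apart on the right.

As drawn, from left to right, this step is a 1,3-dipolar cycloaddition of a nitrile sulfide to an alkyne.

The left side holds two molecules. One is a benzene ring with two substituents meta to each other: a trifluoroacetyl group, and the nitrile sulfide chain made of C9, N6 and S2. The other is ethyne, with C1 and C8 joined by a triple bond and one hydrogen on each of them. In the chain, C9 carries the benzene ring and is joined to N6 by a triple bond, N6 bears a formal positive charge, and S2 bears a formal negative charge.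

The right side holds one molecule, an isothiazole with the substituted benzene ring attached to it. The new bond C9-C1 ties the carbon end of the chain to one alkyne carbon, and the new bond S2-C8 ties the sulfur end to the other. The new ring in the product has five members. C9-N6 and C1-C8, each a triple bond on the left, are drawn as ring bonds on the right. The formal charges on N6 and S2 are gone, and the product is drawn neutral.

For both reaction energies the reactant side's energy is taken off the product side's: a difference between the separate, relaxed molecules of the two sides; a single level serves throughout, B3LYP-D3(BJ)/def2-SVP in the gas phase, for geometries and harmonic frequencies too; the class is one in which two molecules become one; free energies are for ideal gases at 298.15 K, each species at 1 atm. In electronic energy the reaction energy is -85.0 kcal/mol, in free energy -68.7 kcal/mol: this step's correction comes to +16.3 kcal/mol. By itself the entropy term is +13.1 kcal/mol: of two molecules' translation and rotation only one molecule's is left in the product; zero-point energy and thermal enthalpy make up the other +3.2 kcal/mol of the correction. Over 22,021 computed steps of every class in which two molecules become one (up to 28 non-hydrogen atoms), the corrections centre on a median of +18.1 kcal/mol, with four in five between +16.1 kcal/mol and +19.7 kcal/mol; where no class is known, add 18.1 kcal/mol to the electronic reaction energy and keep a margin of 2.0 kcal/mol. The margin is too narrow for some kinds of joining, though, whose correction is only about 15 kcal/mol. The 396 steps counted for this class have their median correction at +17.4 kcal/mol, and four in five of the corrections lie between +15.9 kcal/mol and +19.4 kcal/mol; the step told here stands inside that range. The class's rule gives a further step's reaction energy in free energy as its electronic reaction energy plus 17.4 kcal/mol, give or take 2.0 kcal/mol (how far that range reaches from its median); what the margin covers is the correction's spread, not the error of a reaction energy. On this step, by the count of molecules alone, -85.0 kcal/mol plus 18.1 kcal/mol gives -66.9 kcal/mol, 1.8 kcal/mol from the computed -68.7 kcal/mol: inside the count's margin of 2.0 kcal/mol. The class's rule on this step: -85.0 kcal/mol plus 17.4 kcal/mol gives -67.6 kcal/mol, 1.1 kcal/mol from the computed -68.7 kcal/mol, inside the class's margin of 2.0 kcal/mol; here the class's rule comes nearer.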